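`CCC[NH2+:1][BH3-:8].C[C:5](CC(F)F)=[O:4]`

On the left of the scheme stand two molecules. In the first, N1 carries a propyl group, the hydrogen H1, a second hydrogen and the boron atom B8, and it has a formal positive charge. B8 has a formal negative charge and holds H8 and two further hydrogens. The second molecule is a ketone: its carbonyl carbon C5 is double-bonded to O4 and bears a methyl group and a methylene group, and that methylene group carries a difluoromethyl group. The reaction as drawn is `CCC[NH2+:1][BH3-:8].C[C:5](CC(F)F)=[O:4]>>CCC[NH:1][BH2:8].C[C@@H:5](CC(F)F)[OH:4]`. The step drawn here, read from left to right, is a transfer of two hydrogens from an amine borane to a carbonyl group.

Reading the two sides against each other, H1 moves from N1 to O4, and H8 moves from B8 to C5. So H1-O4 and H8-C5 form, while H1-N1 and B8-H8 break. C5-O4 drops to a single bond. N1 and B8 stay bonded to each other and have lost their formal charges on the right, and C5 carries four different groups there.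

Throughout, bond orders are Wiberg bond orders in the IAO basis. For the energies, unless something else is named, barriers are counted from the complex of the two partners and given in electronic energy, in the gas phase, at B3LYP-D3(BJ)/def2-SVP. The atoms to look at are H1 beside O4 and H8 beside C5. In the calculation, 1% into the stretch of the path in which the bonds change, the electronic energy at B3LYP-D3(BJ)/def2-SVP in the gas phase stands at 4.8 kcal/mol above the complex of the two partners; H1-O4 is 1.71 Å long (bond order 0.08), H8-C5 is 2.14 Å long (0.04), H1-N1 is 1.03 Å long (0.81), B8-H8 is 1.22 Å long (0.92).

Where does the transition state lie? The transition state comes at 41% of the stretch of the path in which the bonds change. What do the four bonds look like at that point? On the computed path, 41% into the stretch of the path in which the bonds change, the electronic energy at B3LYP-D3(BJ)/def2-SVP in the gas phase stands at 12.6 kcal/mol above the complex of the two partners; H1-O4 is 1.37 Å long (bond order 0.29), H8-C5 is 1.33 Å long (0.47), H1-N1 is 1.15 Å long (0.59), B8-H8 is 1.39 Å long (0.46). How high is this saddle point? The calculation yields a barrier that comes to 12.6 kcal/mol in electronic energy above the complex of the two partners at B3LYP-D3(BJ)/def2-SVP in the gas phase. Beside it stands a barrier that comes to 16.8 kcal/mol in electronic energy above the complex of the two partners at ωB97M-V/def2-TZVP//B3LYP-D3(BJ)/def2-SVP in the gas phase.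

Is this transition state early, central or late? Early or late is judged here by the bond orders: on average the four forming and breaking bonds have come 42% of their way at the transition state (early under 40%, late over 60%), which makes it central; the place on the way, in per cent of the stretch, is a second measure. Do the two bonds at H1 change together or one after the other? Along the path H1-O4 and H1-N1 change together. How do the two bonds at H8 stand to each other at the transition state? B8-H8 and H8-C5 are about equally far along at the transition state. And how does the new bond at C5 stand to the new bond at O4? H8-C5 is further along than H1-O4 at the transition state. Along the path the bonds change in one stage.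

The bonds to look at next are H1-N1 and B8-H8, the two that break. Then, in the calculation, 99% into the stretch of the path in which the bonds change, the electronic energy at B3LYP-D3(BJ)/def2-SVP in the gas phase stands at 5.5 kcal/mol below the complex of the two partners; H1-O4 is 0.98 Å long (bond order 0.80), H8-C5 is 1.11 Å long (0.87), H1-N1 is 1.97 Å long (0.07), B8-H8 is 1.93 Å long (0.06). The path goes on beyond the point at 99% of that stretch: the energy there is still 7.8 kcal/mol above the minimum at the product end of the path. The step has a reaction energy that comes to -13.3 kcal/mol in electronic energy between the minima at the two ends of the path at B3LYP-D3(BJ)/def2-SVP in the gas phase.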